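Student: In `FC(F)C[C:4]1(F)[N:8]=[N:2]1>>FC(F)C[C:4]F.[N:8]#[N:2]`, which bonds have to be made and broken, and how high is the barrier?

Tutor: C4-N8 and C4-N2 have to break, and no bond to a new partner is drawn. As drawn, from left to right, this step is a loss of dinitrogen from a diazirine to a carbene. The diazirine `FC(F)C[C:4]1(F)[N:8]=[N:2]1` is a three-membered ring of C4, N8 and N2, with a double bond between N8 and N2. C4 is the one carbon of the ring, and outside the ring it carries a fluorine atom and a methylene group; the methylene group is joined to a carbon bearing two fluorine atoms and one hydrogen. N8 and N2 carry no further substituent. The right-hand side holds two molecules. In dinitrogen, `[N:8]#[N:2]`, N8 and N2 share a triple bond. In `F[C:4]CC(F)F`, C4 now bears only the fluorine atom and the methylene group.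

The two barriers are taken from the reactant at its lowest located minimum; one level serves throughout, B3LYP-D3(BJ)/def2-SVP in the gas phase, for geometries and harmonic frequencies too; in this class one molecule passes through the saddle point. To the electronic barrier is added the change in zero-point energy, the energy that a molecule's vibrations keep even at absolute zero. -2.3 kcal/mol: that is the correction of this step, whose barrier is 35.7 kcal/mol in electronic energy and 33.4 kcal/mol with zero-point energy. The median of the corrections over 106 counted steps of this class is -2.2 kcal/mol; between -2.4 kcal/mol and -1.7 kcal/mol lie four of five; the step told here lies inside that range. For a further step of the class: its electronic barrier less 2.2 kcal/mol, margin 0.5 kcal/mol: enough in at least four of five counted steps. Here: 35.7 kcal/mol less 2.2 kcal/mol leaves 33.5 kcal/mol, against 33.4 kcal/mol computed: 0.1 kcal/mol apart, inside the margin.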